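Take the step as drawn, `N#CC[C:3]#[N+:8][S-:5].C1C[C:6](=[O:4])C1>>N#CC[C:3]1=[N:8][S:5][O:4][C:6]12CCC2`, and look at what sits on the reacting atoms. On the left-hand partner, C3 carries a methylene group, and that methylene carries a cyano group. C3 is also joined to N8, which bears a formal plus charge, and N8 is joined to S5, which bears a formal minus charge. On the right-hand partner, C6 is the carbonyl carbon of a four-membered ring, with O4 on it and a ring methylene on each side.

Two bonds form: C3-C6 and S5-O4. That closes a five-membered ring of C3, N8, S5, O4 and C6, and C6 ends up shared between this ring and the four-membered ring. C6-O4 drops to a single bond. C3-N8 is drawn triple on the left and double on the right.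

The step drawn here, read from left to right, is a 1,3-dipolar cycloaddition of a nitrile sulfide to a carbonyl group. This way round is one of two ways in which these two partners could add; calculation alone does not settle which way such partners take in an experiment.

Two plain questions come to mind. How high is the barrier to joining these partners? And how much does that figure depend on the level used to work it out? The saddle point and the minima on both sides were optimised at B3LYP-D3(BJ)/def2-SVP, and every other level is a single point on those geometries. What follows is electronic energy at B3LYP-D3(BJ)/def2-SVP in the gas phase, with each barrier counted from the separated molecules, wherever nothing else is named.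

Start by changing only the basis set. Set against B3LYP-D3(BJ)/def2-SVP, B3LYP-D3(BJ)/6-31G(d)//B3LYP-D3(BJ)/def2-SVP moves the barrier, counted from the separated molecules, by 0.3 kcal/mol: the two values count as about the same; both barriers are in electronic energy in the gas phase. Next, with the other basis set, set against B3LYP-D3(BJ)/def2-SVP, B3LYP-D3(BJ)/def2-TZVP//B3LYP-D3(BJ)/def2-SVP raises the barrier, counted from the separated molecules, by 2.7 kcal/mol; both barriers are in electronic energy in the gas phase. Now come three levels built on other functionals. Taking them in turn, set against B3LYP-D3(BJ)/def2-SVP, M06-2X/def2-TZVP//B3LYP-D3(BJ)/def2-SVP raises the barrier, counted from the separated molecules, by 6.7 kcal/mol; both barriers are in electronic energy in the gas phase. With the next one, set against B3LYP-D3(BJ)/def2-SVP, PBE0-D3(BJ)/def2-SVP//B3LYP-D3(BJ)/def2-SVP moves the barrier, counted from the separated molecules, by 0.7 kcal/mol: the two values count as about the same; both barriers are in electronic energy in the gas phase. And with the remaining one, set against B3LYP-D3(BJ)/def2-SVP, ωB97X-D/def2-TZVP//B3LYP-D3(BJ)/def2-SVP raises the barrier, counted from the separated molecules, by 6.7 kcal/mol; both barriers are in electronic energy in the gas phase.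

That brings us to the heights themselves. On the geometries optimised at B3LYP-D3(BJ)/def2-SVP, the saddle point's and those of the minima on both sides, the barrier in electronic energy above the separated molecules in the gas phase comes to 14.2 kcal/mol at B3LYP-D3(BJ)/def2-SVP, 14.5 kcal/mol at B3LYP-D3(BJ)/6-31G(d), 16.9 kcal/mol at B3LYP-D3(BJ)/def2-TZVP, 20.9 kcal/mol at M06-2X/def2-TZVP, 13.5 kcal/mol at PBE0-D3(BJ)/def2-SVP and 20.9 kcal/mol at ωB97X-D/def2-TZVP.

The other end of the path is the spiro product `N#CCC1=NSOC12CCC2`, set against the two separate partners. How much energy does the step release at each level? The calculation puts a reaction energy of -19.1 kcal/mol at B3LYP-D3(BJ)/def2-SVP in the gas phase, in electronic energy, between the separate, relaxed molecules of the two sides on this step. Beside it stands a reaction energy of -20.2 kcal/mol at B3LYP-D3(BJ)/6-31G(d)//B3LYP-D3(BJ)/def2-SVP in the gas phase, in electronic energy, between the separate, relaxed molecules of the two sides. Next comes a reaction energy of -19.7 kcal/mol at B3LYP-D3(BJ)/def2-TZVP//B3LYP-D3(BJ)/def2-SVP in the gas phase, in electronic energy, between the separate, relaxed molecules of the two sides. With the other functionals, the step shows a reaction energy of -25.6 kcal/mol at M06-2X/def2-TZVP//B3LYP-D3(BJ)/def2-SVP in the gas phase, in electronic energy, between the separate, relaxed molecules of the two sides. Then stands a reaction energy of -25.7 kcal/mol at PBE0-D3(BJ)/def2-SVP//B3LYP-D3(BJ)/def2-SVP in the gas phase, in electronic energy, between the separate, relaxed molecules of the two sides. Closing the series is a reaction energy of -24.8 kcal/mol at ωB97X-D/def2-TZVP//B3LYP-D3(BJ)/def2-SVP in the gas phase, in electronic energy, between the separate, relaxed molecules of the two sides.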